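Which groups sit on the reacting atoms of `C[n:4]1[n:6][n:9][c:2](-c2ccc(C3CC3)o2)[n:5]1>>C[N-:4][N+:5]#[C:2]c1ccc(C2CC2)o1.[N:6]#[N:9]`? A methyl group stands on N4. A furan ring stands on C2, joined through a ring carbon next to the furan oxygen, and the other carbon next to that oxygen bears a cyclopropyl group. N5, N6 and N9 carry no group at all.

The step drawn here, read from left to right, is a loss of dinitrogen from a 2,5-disubstituted tetrazole to a nitrile imine.

How are these atoms linked in the reactant? `C[n:4]1[n:6][n:9][c:2](-c2ccc(C3CC3)o2)[n:5]1` holds a five-membered ring of four nitrogens and one carbon. Going round it, the atoms run N4, N6, N9, C2, N5 and back to N4. N5 is thus the ring atom between the two substituted positions, and N6 and N9 form the unsubstituted pair on the other side.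

Which bonds are lost? Two ring bonds break, C2-N9 and N4-N6. These are the two bonds that tie the pair N6 and N9 to the rest of the ring, so the ring opens and the pair comes away as a separate molecule.

What becomes of that pair? N6 and N9 stay bonded to each other, and N6-N9 is a triple bond in `N#N`, a molecule that bears no group.

What is new in the other product? `C[N-:4][N+:5]#[C:2]c1ccc(C2CC2)o1` is an open chain with no tetrazole ring. C2-N5 is now a triple bond, and N5 bears a formal positive charge. N4, still bonded to N5 and still carrying its methyl group, bears a formal negative charge.

Which parts stand outside the change? The furan ring, its cyclopropyl group and the methyl group are drawn alike on both sides of the arrow.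

In this class one molecule passes through the saddle point; level, geometries and harmonic frequencies: B3LYP-D3(BJ)/def2-SVP, gas phase; both barriers count from the reactant at its lowest located minimum. Added here is the change in zero-point energy, the energy that a molecule's vibrations keep even at absolute zero. In electronic energy 43.2 kcal/mol, with zero-point energy 39.5 kcal/mol: this reaction's correction comes to -3.7 kcal/mol. 197 reactions of the class are counted: their median correction is -3.7 kcal/mol, and four of five run from -3.9 kcal/mol to -3.6 kcal/mol. A margin of 0.2 kcal/mol around the electronic barrier less 3.7 kcal/mol took in at least four in five of these reactions: keep it for a further reaction. 43.2 kcal/mol less 3.7 kcal/mol leaves 39.5 kcal/mol; computed: 39.5 kcal/mol; the gap, 0.0 kcal/mol, lies inside the margin.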